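`C[S:9][O:7][CH2:5][C:4]#[C:8]c1ccncc1`

The sulfur atom S9 carries a methyl group and is bonded to O7, and O7 is bonded to the methylene carbon C5. C5 stands next to the alkyne carbon C4, and the other alkyne carbon, C8, bears a pyridine ring, attached at the ring position opposite the nitrogen. As drawn, the reaction is `C[S:9][O:7][CH2:5][C:4]#[C:8]c1ccncc1>>C[S@@:9](=[O:7])[C:8](c1ccncc1)=[C:4]=[CH2:5]`. In the product, S9 is bonded to C8 and keeps its methyl group, while the pyridine ring stays on C8 and the chain C8, C4, C5 holds two consecutive double bonds. C8-S9 is a new bond, and C5-O7 breaks. C4-C5 rises to a double bond, and O7-S9 rises to a double bond. C8-C4 is drawn triple on the left and double on the right. As drawn, from left to right, this step is a [2,3]-sigmatropic rearrangement of a propargylic sulfenate to an allenyl sulfoxide. In the calculation, the reacting atoms of the transition state form a ring of five atoms.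

How high is the barrier of this step, from which point is it counted, and how far does its value depend on the level of theory and the medium? Unless the sentence names something else, read every energy as electronic energy at ωB97M-V/def2-TZVP on geometries from B3LYP-D3(BJ)/def2-SVP in the gas phase and every barrier as measured from the reactant at its lowest located minimum. The calculation gives a barrier of 21.2 kcal/mol in electronic energy above the reactant at its lowest located minimum at ωB97M-V/def2-TZVP//B3LYP-D3(BJ)/def2-SVP in the gas phase. The path itself begins at a minimum that serves as a starting point of its own, and the same saddle point carries a barrier of 21.2 kcal/mol in electronic energy above the minimum at the reactant end of the path at ωB97M-V/def2-TZVP//B3LYP-D3(BJ)/def2-SVP in the gas phase.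

What does each level of theory give on the same structures? The barrier in electronic energy above the reactant at its lowest located minimum in the gas phase, always with the saddle point and the minima on both sides as optimised at B3LYP-D3(BJ)/def2-SVP, comes to 21.0 kcal/mol at B3LYP-D3(BJ)/def2-SVP, 27.0 kcal/mol at M06-2X/6-31G(d), 23.6 kcal/mol at M06-2X/def2-TZVP, 15.8 kcal/mol at PBE0-D3(BJ)/def2-TZVP and 21.2 kcal/mol at ωB97M-V/def2-TZVP. How far does each one stand from the level that produced the geometries? Set against B3LYP-D3(BJ)/def2-SVP, M06-2X/6-31G(d)//B3LYP-D3(BJ)/def2-SVP raises the barrier, counted from the reactant at its lowest located minimum, by 6.0 kcal/mol; both barriers are in electronic energy in the gas phase. In the next comparison, set against B3LYP-D3(BJ)/def2-SVP, M06-2X/def2-TZVP//B3LYP-D3(BJ)/def2-SVP raises the barrier, counted from the reactant at its lowest located minimum, by 2.6 kcal/mol; both barriers are in electronic energy in the gas phase. For the remaining pairing, set against B3LYP-D3(BJ)/def2-SVP, PBE0-D3(BJ)/def2-TZVP//B3LYP-D3(BJ)/def2-SVP lowers the barrier, counted from the reactant at its lowest located minimum, by 5.2 kcal/mol; both barriers are in electronic energy in the gas phase.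

The medium comes next, through two continuum models for each of two solvents. For the first solvent, at B3LYP-D3(BJ)/def2-SVP, in electronic energy, a conductor-like polarizable continuum model of acetonitrile in place of the gas phase moves the barrier, counted from the reactant at its lowest located minimum, by 0.5 kcal/mol: the two values count as about the same, and at B3LYP-D3(BJ)/def2-SVP, in electronic energy, the SMD (solvation model based on density) continuum model of acetonitrile in place of the gas phase moves the barrier, counted from the reactant at its lowest located minimum, by 0.1 kcal/mol: the two values count as about the same. For the second solvent, at B3LYP-D3(BJ)/def2-SVP, in electronic energy, a conductor-like polarizable continuum model of toluene in place of the gas phase moves the barrier, counted from the reactant at its lowest located minimum, by 0.3 kcal/mol: the two values count as about the same, and at B3LYP-D3(BJ)/def2-SVP, in electronic energy, the SMD (solvation model based on density) continuum model of toluene in place of the gas phase moves the barrier, counted from the reactant at its lowest located minimum, by 0.3 kcal/mol: the two values count as about the same.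

Where does the step lead? The path ends with a reaction energy that comes to 7.2 kcal/mol in electronic energy between the minima at the two ends of the path at B3LYP-D3(BJ)/def2-SVP in the gas phase. The step closes with a reaction energy that comes to -2.1 kcal/mol in electronic energy between the minima at the two ends of the path at ωB97M-V/def2-TZVP//B3LYP-D3(BJ)/def2-SVP in the gas phase.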